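Let us stand at the reactant end of the path, where every bond is still as drawn on the left of this reaction: `CC(C)(C)C1CC[C:9](=[O+:5][O-:2])[CH2:8]C1>>CC(C)(C)[C@@H]1CC[C:9]([O:5][OH:2])=[CH:8]C1`. What do you see on the left? A six-membered carbon ring, to begin with. One ring carbon, C9, is joined by a double bond to O5, and O5 is joined to O2. O5 is drawn with a plus sign and O2 with a minus sign. Next to C9 in the ring stands C8, a methylene carbon, and H8 is one of its two hydrogens. The ring carbon across from C9 bears a tert-butyl group, and that group is drawn alike on both sides.

And on the right? The same ring with the same tert-butyl group, but now the former H8 is bonded to O2, and C9 carries the chain of O5, O2 and H8. Count the hydrogens on C8 as well: two on the left, one on the right. What about O2? On the left it ends the chain with a minus sign; on the right it carries H8 and no sign at all. What about C9? It keeps O5 and its two ring neighbours on both sides.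

Which bonds must change, then? H8-O2 forms. H8-C8 breaks. C8-C9 rises to a double bond. C9-O5 drops to a single bond. As drawn, from left to right, this step is a 1,4-shift of a hydrogen from the syn alkyl group of a carbonyl oxide to its end oxygen.

Two conventions for what comes next. Charges are IAO charges and bond orders are Wiberg bond orders in the IAO basis. Unless something else is named, barriers are counted from the minimum at the reactant end of the path and given in electronic energy, in the gas phase, at B3LYP-D3(BJ)/def2-SVP.

Now walk along the path with your eye on H8, C8 and O2. 25% of the way along the stretch of the path in which the bonds change, the electronic energy at B3LYP-D3(BJ)/def2-SVP in the gas phase lies 9.8 kcal/mol above the minimum at the reactant end of the path; H8-O2 measures 1.69 Å (bond order 0.14), H8-C8 measures 1.16 Å (0.75).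

Keep watching H8. Where does the transition state lie? 41% of the stretch of the path in which the bonds change lies before the transition state. Early or late is judged here by the bond orders: on average the two forming and breaking bonds have come 42% of their way at the transition state (early under 40%, late over 60%), which makes it central; the place on the way, in per cent of the stretch, is a second measure.

How high does it stand? The climb comes out as a barrier of 15.0 kcal/mol at B3LYP-D3(BJ)/def2-SVP in the gas phase, in electronic energy, above the minimum at the reactant end of the path. Beside that figure you can set a barrier of 14.6 kcal/mol at ωB97M-V/def2-TZVP//B3LYP-D3(BJ)/def2-SVP in the gas phase, in electronic energy, above the minimum at the reactant end of the path. The path runs in one stage.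

Now take H8-O2 and H8-C8 again, on the product side of the transition state. 50% of the way along the stretch of the path in which the bonds change, the electronic energy at B3LYP-D3(BJ)/def2-SVP in the gas phase lies 12.2 kcal/mol above the minimum at the reactant end of the path; H8-O2 measures 1.25 Å (bond order 0.50), H8-C8 measures 1.45 Å (0.35).

From the point at 50% of that stretch the energy has 30.7 kcal/mol yet to fall to the minimum at the product end of the path. For the step as a whole, the calculation finds a reaction energy of -18.5 kcal/mol at B3LYP-D3(BJ)/def2-SVP in the gas phase, in electronic energy, between the minima at the two ends of the path.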